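`C/[N:4]=[N+:9](\C)[N-:2]c1c(F)c(F)c(F)c(F)c1F.Cl[C:5]#[CH:8]>>C[N:4]1[N:9](C)[N:2](c2c(F)c(F)c(F)c(F)c2F)[C:5](Cl)=[CH:8]1`

`C/[N:4]=[N+:9](\C)[N-:2]c1cccc(F)c1.Cl[C:5]#[CH:8]>>C[N:4]1[N:9](C)[N:2](c2cccc(F)c2)[C:5](Cl)=[CH:8]1`

One class holds both reactions shown: taken from left to right as drawn, either one is a 1,3-dipolar cycloaddition of an azimine to an alkyne.

The pentafluorophenyl member and the 3-fluorophenyl member share the same alkyne and the same chain of three nitrogens. Two molecules stand on the left-hand side of each reaction. One is the azimine: N4 bears a methyl group and is joined by a double bond to N9, which bears a second methyl group and a formal plus charge. N9 is joined by a single bond to N2, which bears a formal minus charge and the aryl ring. The other molecule is chloroacetylene, with chlorine on C5 and hydrogen on C8.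

One molecule stands on the right-hand side of each reaction: a neutral five-membered ring of N4, N9, N2, C5 and C8. Two bonds form, N4-C8 and N2-C5. N4-N9 drops to a single bond, and the triple bond C8-C5 is a double bond in the ring. No bond between two atoms is gone outright, and the formal charges on N9 and N2 have disappeared.

The one group changed is the aryl ring on N2. The pentafluorophenyl member has fluorine on all five free ring carbons, and the 3-fluorophenyl member has a single fluorine, at the meta position. On both sides of each reaction this ring stands directly on N2, an atom whose bonds change. On the right-hand side, N2 is also bonded to C5, the carbon bearing chlorine. The fluorines themselves sit further off, on the aryl ring.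

In the solvent model no structure is relaxed again: reactants and products stand as optimised in the gas phase; either member's reaction energy is a difference between the separate, relaxed molecules of the two sides: right-hand side less left-hand side; neither the kind of energy nor the level changes: each number is an electronic reaction energy at B3LYP-D3(BJ)/def2-SVP; two reaction energies within 1.0 kcal/mol of each other are too close to call; otherwise the more negative one is named as the lower.

The reaction energies in the gas phase are -59.0 kcal/mol (the pentafluorophenyl member) and -59.4 kcal/mol (the 3-fluorophenyl member): a difference of 0.4 kcal/mol, too close to call.

The pentafluorophenyl member's reaction energy in a conductor-like polarizable continuum model of acetonitrile amounts to -53.2 kcal/mol, the 3-fluorophenyl member's to -54.8 kcal/mol: a difference of 1.6 kcal/mol, and the 3-fluorophenyl member lies lower.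

The difference, the 3-fluorophenyl member's reaction energy less the pentafluorophenyl member's, is itself a reaction energy: that of a formal exchange, the 3-fluorophenyl member's reaction run forwards and the pentafluorophenyl member's run backwards.

The step from the gas phase to the conductor-like model of acetonitrile changes the reaction energy of the pentafluorophenyl member by +5.8 kcal/mol and that of the 3-fluorophenyl member by +4.6 kcal/mol; the difference was -0.4 kcal/mol and becomes -1.6 kcal/mol: a change of 1.2 kcal/mol.

In this class, where 570 pairs of 377 reactions are counted, this change of medium shifts a reaction energy by 6.7 kcal/mol and the difference within a pair by 1.4 kcal/mol, median sizes; in eight pairs out of ten the difference changes by at most 3.1 kcal/mol; a lower member can be named in the gas phase in 447 pairs: in the conductor-like model of acetonitrile the same member is lower in 399, the other in 4, and the call is too close in 44; this pair was itself counted.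

For one more pair from the class, no correction is applied: the difference in the gas phase is taken over in the conductor-like model of acetonitrile, and eight times out of ten that misses by 3.1 kcal/mol or less; of the 447 ranked pairs the ranking survives in 399; the 1.4 kcal/mol of a difference compares with 6.7 kcal/mol for a reaction energy on its own: at least double; the accuracy of the continuum model is not what these counts test.

Carried over unchanged, this pair's difference would be off by 1.2 kcal/mol, within the 3.1 kcal/mol allowed; no ranking can be given in the gas phase; in the conductor-like model of acetonitrile the 3-fluorophenyl member is the lower.

How often such an estimate holds was counted on some computed cases of the class; for further cases it may hold less often.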